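`CC([C@H]1N([C@H]([CH:7]C1)c1ccc(cc1)Cl)S(c1c(cccc1)C)(=O)=O)(C)C.[CH:4](=[CH2:5])C(OC)=O`

What does it cost to bond the ring carbon C7 of the substrate to the terminal carbon C5 of the methyl acrylate? The reaction as drawn is `CC([C@H]1N([C@H]([CH:7]C1)c1ccc(cc1)Cl)S(c1c(cccc1)C)(=O)=O)(C)C.[CH:4](=[CH2:5])C(OC)=O>>c1cccc(C)c1S(N1[C@@H](c2ccc(cc2)Cl)[C@@H:7](C[C@H]1C(C)(C)C)[CH2:5][CH:4]C(OC)=O)(=O)=O`. The change drawn is an addition of a carbon radical to an alkene bearing an acceptor group.

The substrate contains a five-membered ring of one nitrogen and four carbons. C7 carries one hydrogen and an unpaired electron, and its ring neighbours are a methylene carbon and the carbon that bears the chlorophenyl group. The nitrogen carries the methylphenylsulfonyl group, and the tert-butyl group stands on the other ring carbon next to nitrogen. In the methyl acrylate, C4 bears the ester group and C5 is a methylene carbon. One bond forms, C7-C5, and none breaks. C5-C4 is drawn double on the left and falls to a single bond on the right, where C4 carries the unpaired electron next to the ester group.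

How long is the forming bond at the transition state, and how far has C5-C4 stretched there? The methyl acrylate has a C5-C4 length of 1.32 Å at the reactant end. The optimised transition state has C7-C5 measuring 2.28 Å at the transition state, beside C5-C4 measuring 1.35 Å at the saddle. The product has a C5-C4 separation of 1.48 Å at the product end, beside a C7-C5 distance of 1.55 Å at the path's end.

How large is the barrier, and where does the step finish? For the energies, barriers start from the partners' complex, in gas-phase free energy (Grimme's treatment of low modes, 1 atm and 298 K). A neural network potential named OrbMol v2 provided the energies and geometries. The computation shows a 9.1 kcal/mol barrier. The step comes out with a reaction energy that comes to -18.4 kcal/mol from the first minimum to the last. The start is one located arrangement of the partners, in one conformer, which need not be the lowest. The potential was trained to match ωB97M-V/def2-TZVPD.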